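`COC[C@H:4]([CH:3]=[CH2:6])[O:5][C:8](C)=[CH2:2]`

Start with what stays the same, and you will see that it is nearly everything. In both reactions C2 is doubly bonded to C8, C8 carries a methyl group and O5, O5 is joined to C4, C4 to C3, and C3 is doubly bonded to C6. What must happen? C2-C6 forms and O5-C4 breaks. C8-O5 rises to a double bond, as does C4-C3, while C2-C8 and C3-C6 each drop to a single bond. At the transition state of both, the reacting atoms form a ring of six atoms, a boat.

Now the one change. Compare `[CH2:6]=[CH:3][C@@H:4](COC)[O:5][C:8](=[CH2:2])C` with `[CH2:6]=[CH:3][C@H:4]([O:5][C:8](=[CH2:2])C)c1ccco1`: C4 bears a methoxymethyl group in the first and a 2-furyl group in the second. That group sits directly on a reacting atom, the carbon that loses its bond to O5. What does the exchange do to the barrier? And what happens at the transition state?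

One convention before any energy: what follows is electronic energy at ωB97M-V/def2-TZVP on geometries from B3LYP-D3(BJ)/def2-SVP in the gas phase wherever nothing else is named, with each barrier counted from the reactant at its lowest located minimum. For this pair, going from the 2-furyl member to the methoxymethyl member raises the barrier in electronic energy above the reactant at its lowest located minimum at ωB97M-V/def2-TZVP//B3LYP-D3(BJ)/def2-SVP in the gas phase by 4.4 kcal/mol, from 30.7 kcal/mol to 35.1 kcal/mol.

Turn now to the bonds, and note that by bond order is meant the Wiberg bond order in the IAO basis, by charge the IAO charge, at B3LYP-D3(BJ)/def2-SVP. The group stands on C4, so begin with the bond at that carbon. Has O5-C4 moved on further than C2-C6? At the transition state of the methoxymethyl member, O5-C4 is further along than C2-C6, and at the transition state of the 2-furyl member, O5-C4 is further along than C2-C6.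

What charge does C4 itself carry? For the two saddle points the calculation has C4 with a charge of 0.01 e at the transition state of the methoxymethyl member and C4 with a charge of -0.01 e at the transition state of the 2-furyl member.

How evenly do the bonds change? You can read that from one number per member: the synchronicity at the transition state of the 2-furyl member, 0.47, is smaller than that at the transition state of the methoxymethyl member, 0.68.

And the other measures of the transition state? The two members are about the same in the mean share of their change in bond order that the two forming and breaking bonds have made, the charge on C2, the charge on O5 and the charge on C6, all at the transition state.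

Where does each step end? Both give a ketone, with the carbon-carbon double bond now between C4 and C3. Here the reaction energy in electronic energy between the separate, relaxed molecules of the two sides at ωB97M-V/def2-TZVP//B3LYP-D3(BJ)/def2-SVP in the gas phase for the methoxymethyl member, -19.5 kcal/mol, is higher than that for the 2-furyl member, -25.0 kcal/mol.

Last, take one further look at the two barriers and judge for yourself. The barrier in electronic energy above the reactant at its lowest located minimum at B3LYP-D3(BJ)/def2-SVP in the gas phase for the 2-furyl member, 21.7 kcal/mol, is lower than that for the methoxymethyl member, 28.8 kcal/mol.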